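`[CH2:5]=[O+:4][O-:7].c1ccc(C[CH:8]=[CH2:3])cc1`

When the group on C8 of the alkene is exchanged, which other quantity changes from member to member along with the barrier? The benzyl member can stand for the shared reaction: `[CH2:5]=[O+:4][O-:7].c1ccc(C[CH:8]=[CH2:3])cc1>>c1ccc(C[C@H:8]2[CH2:5][O:4][O:7][CH2:3]2)cc1`. The three-atom partner `[CH2:5]=[O+:4][O-:7]` is the same in all eleven members, a chain of C5, O4 and O7 with a formal positive charge on O4 and a formal negative charge on O7. The alkene partner, here `[CH2:3]=[CH:8]Cc1ccccc1`, offers a terminal methylene carbon, C3, and a carbon bearing the varied group, C8. Two bonds form, C5-C8 and O7-C3. C5-O4 drops to a single bond, and C8-C3 drops to a single bond. The product `c1ccc(C[CH:8]2[CH2:5][O:4][O:7][CH2:3]2)cc1` contains a five-membered ring of three carbon atoms and two neighbouring oxygen atoms. Read by its labels, that ring joins C8 to C5 and C3, C5 to O4, O4 to O7, and O7 to C3. Both formal charges are gone from the drawn product.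

Everything that varies is attached to C8, one of the two alkene carbons that receive a new bond. C3 carries two hydrogen atoms in every member, and the three-atom partner stays unchanged. As drawn, the members fall into four groups. In the first, a benzene ring is bonded directly to C8, and six members belong here. The 3-chlorophenyl, 3-cyanophenyl, 3-fluorophenyl and 3-methoxyphenyl members share the place of their ring group, two ring bonds away from the carbon attached to C8. The 4-bromophenyl member has its bromine opposite that carbon. The pentafluorophenyl member, `[CH2:3]=[CH:8]c1c(F)c(F)c(F)c(F)c1F`, has fluorine on all five remaining ring carbons. In the second group, a thiophene ring is bonded to C8 through a ring carbon. In the 2-thienyl member, `[CH2:3]=[CH:8]c1cccs1`, that carbon is bonded to sulfur; in the 3-thienyl member, `[CH2:3]=[CH:8]c1ccsc1`, one carbon stands between it and sulfur. In the third group, a methylene carbon links C8 to the rest of the group: a phenyl ring in the benzyl member, a branched carbon with two methyl groups in the isobutyl member. The fourth group has one member, the trimethylsiloxy member, `[CH2:3]=[CH:8]O[Si](C)(C)C`, in which C8 is bonded to oxygen and that oxygen to a silicon atom with three methyl groups.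

How high is the barrier across these groups? For all that comes, energies are given in electronic energy at ωB97M-V/def2-TZVP//B3LYP-D3(BJ)/def2-SVP in the gas phase, unless something else is named, and a barrier is counted from the separated molecules. Taking a methylene-linked group beside the heavily fluorinated ring, the barrier in electronic energy above the separated molecules at ωB97M-V/def2-TZVP//B3LYP-D3(BJ)/def2-SVP in the gas phase for the benzyl member, -2.6 kcal/mol, and that for the pentafluorophenyl member, -2.9 kcal/mol, are about the same. Among the rings with their group at the shared place, the barrier in electronic energy above the separated molecules at ωB97M-V/def2-TZVP//B3LYP-D3(BJ)/def2-SVP in the gas phase for the 3-cyanophenyl member, -4.4 kcal/mol, and that for the 3-fluorophenyl member, -4.1 kcal/mol, are about the same. The ring with chlorine at that place has a barrier for the 3-chlorophenyl member of -4.2 kcal/mol in electronic energy above the separated molecules at ωB97M-V/def2-TZVP//B3LYP-D3(BJ)/def2-SVP in the gas phase. The ring with the methoxy group there has a barrier for the 3-methoxyphenyl member of -4.8 kcal/mol in electronic energy above the separated molecules at ωB97M-V/def2-TZVP//B3LYP-D3(BJ)/def2-SVP in the gas phase. A thiophene ring and the bromine-bearing ring give the next contrast: the barrier in electronic energy above the separated molecules at ωB97M-V/def2-TZVP//B3LYP-D3(BJ)/def2-SVP in the gas phase for the 2-thienyl member, -2.5 kcal/mol, is higher than that for the 4-bromophenyl member, -4.1 kcal/mol. For the other thiophene ring and the second methylene-linked group, the barrier in electronic energy above the separated molecules at ωB97M-V/def2-TZVP//B3LYP-D3(BJ)/def2-SVP in the gas phase for the isobutyl member, -1.3 kcal/mol, is higher than that for the 3-thienyl member, -3.1 kcal/mol. With oxygen on C8 the series reaches its top: the highest barrier in electronic energy above the separated molecules at ωB97M-V/def2-TZVP//B3LYP-D3(BJ)/def2-SVP in the gas phase in the series is -0.1 kcal/mol, for the trimethylsiloxy member. The whole series spans a range of 4.7 kcal/mol between the lowest and the highest value of the barrier in electronic energy above the separated molecules at ωB97M-V/def2-TZVP//B3LYP-D3(BJ)/def2-SVP in the gas phase in the series.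

A first candidate is the energy of the whole reaction, from the separate molecules to the closed ring. Closing the ring with the phenyl-bearing methylene group on C8 comes with a reaction energy for the benzyl member of -70.8 kcal/mol in electronic energy between the separate, relaxed molecules of the two sides at ωB97M-V/def2-TZVP//B3LYP-D3(BJ)/def2-SVP in the gas phase. The branched chain on C8 comes with a reaction energy for the isobutyl member of -69.8 kcal/mol in electronic energy between the separate, relaxed molecules of the two sides at ωB97M-V/def2-TZVP//B3LYP-D3(BJ)/def2-SVP in the gas phase. The oxygen-linked group comes with a reaction energy for the trimethylsiloxy member of -67.3 kcal/mol in electronic energy between the separate, relaxed molecules of the two sides at ωB97M-V/def2-TZVP//B3LYP-D3(BJ)/def2-SVP in the gas phase. The ring with five fluorine atoms comes with a reaction energy for the pentafluorophenyl member of -68.5 kcal/mol in electronic energy between the separate, relaxed molecules of the two sides at ωB97M-V/def2-TZVP//B3LYP-D3(BJ)/def2-SVP in the gas phase. The ring with the methoxy group comes with a reaction energy for the 3-methoxyphenyl member of -69.5 kcal/mol in electronic energy between the separate, relaxed molecules of the two sides at ωB97M-V/def2-TZVP//B3LYP-D3(BJ)/def2-SVP in the gas phase.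

Does the reaction energy go along with the barrier here?

Among the eleven members, in fourteen of the twenty-two pairs that differ in both, the lower barrier in electronic energy above the separated molecules at ωB97M-V/def2-TZVP//B3LYP-D3(BJ)/def2-SVP in the gas phase goes with the lower reaction energy between the separate, relaxed molecules of the two sides, in the other eight with the higher: the two do not go one way together; in fifteen further pairs the barrier differs though the reaction energy does not.

Charges are IAO charges and bond orders are Wiberg bond orders in the IAO basis, at B3LYP-D3(BJ)/def2-SVP. The place of the saddle point on the path comes next: the transition state is early in all eleven members. Which of the two new bonds has come further, and does the answer differ between the groups? With oxygen on C8, C5-C8 has made 24% of its change in bond order at the transition state of the trimethylsiloxy member, and O7-C3 has made 20% of its change in bond order. On the pair of new bonds, at the transition state of the trimethylsiloxy member, C5-C8 and O7-C3 are about equally far along. For the branched chain, C5-C8 has made 17% of its change in bond order at the transition state of the isobutyl member, and O7-C3 has made 15% of its change in bond order. For the ring with five fluorine atoms, C5-C8 has made 16% of its change in bond order at the transition state of the pentafluorophenyl member, and O7-C3 has made 18% of its change in bond order. On the pair of new bonds in this ring, at the transition state of the pentafluorophenyl member, O7-C3 and C5-C8 are about equally far along.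

The last quantity is the charge on C8, the atom that bears the varied group. The optimised saddle points carry a charge of 0.07 e on C8 at the transition state of the trimethylsiloxy member and a charge of -0.15 e on C8 at the transition state of the benzyl member. Among the rings on C8, the calculation places a charge of -0.18 e on C8 at the transition state of the pentafluorophenyl member, a charge of -0.16 e on C8 at the transition state of the 3-methoxyphenyl member and a charge of -0.16 e on C8 at the transition state of the 3-thienyl member.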